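How high is the barrier of the step `CN(C)C(=O)[C@@:1]12O[C@@H:7]([CH:3]=[CH:2]1)[C:6](C(F)(F)F)=[C:4]2C(F)(F)F>>CN(C)C(=O)[c:1]1o[cH:7][c:6](C(F)(F)F)[c:4]1C(F)(F)F.[CH:2]#[CH:3]`, and what does it come to at each level of theory?

C1 is a bridgehead carrying the dimethylamide group and bonded to the ring oxygen, C2 and C4. C7, the other bridgehead, carries hydrogen and is bonded to the same oxygen, C3 and C6. C4 and C6 share a double bond and each carries a trifluoromethyl group, while C2 and C3 share the other double bond and carry hydrogen alone. C1-C2 and C7-C3 must break, which frees C2 and C3 as acetylene and leaves a furan ring of C1, C4, C6, C7 and the oxygen. As drawn, from left to right, this step is a retro-Diels-Alder loss of an alkyne from a 7-oxanorbornadiene to a furan.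

The forecaster reasoned that the amide group would conjugate with the forming furan and help the product side. It also expected the formation of the furan ring to add driving force. One would expect the loss of two sigma bonds and the cost of a triple bond in a small unsubstituted molecule to outweigh this. The forecaster concluded that the reaction would be uphill in electronic energy. For the barrier, the forecaster reasoned that the furan would start to form early in the transition state and that this would keep the barrier under that of an all-carbon analogue. The forecaster assumed that the amide and trifluoromethyl groups would add little hindrance.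

Now the barrier itself. Barriers are counted from the reactant at its lowest located minimum; unless something else is named they are given in electronic energy, in the gas phase, at ωB97M-V/def2-TZVP//B3LYP-D3(BJ)/def2-SVP. The calculation finds a 40.6 kcal/mol barrier in electronic energy above the reactant at its lowest located minimum at ωB97M-V/def2-TZVP//B3LYP-D3(BJ)/def2-SVP in the gas phase. The blind forecast of 31.0 kcal/mol for the barrier in electronic energy above the reactant at its lowest located minimum at ωB97M-V/def2-TZVP//B3LYP-D3(BJ)/def2-SVP in the gas phase lies 9.6 kcal/mol under the calculated value.

Next comes the choice of method. On the geometries optimised at B3LYP-D3(BJ)/def2-SVP, the saddle point's and those of the minima on both sides, the barrier in electronic energy above the reactant at its lowest located minimum in the gas phase comes to 36.6 kcal/mol at B3LYP-D3(BJ)/def2-SVP, 34.4 kcal/mol at B3LYP-D3(BJ)/def2-TZVP, 39.9 kcal/mol at PBE0-D3(BJ)/def2-TZVP, 41.2 kcal/mol at ωB97X-D/def2-TZVP and 40.6 kcal/mol at ωB97M-V/def2-TZVP. Three shifts complete the series. Keeping the functional, in electronic energy in the gas phase, the change from B3LYP-D3(BJ)/def2-SVP to B3LYP-D3(BJ)/def2-TZVP//B3LYP-D3(BJ)/def2-SVP lowers the barrier, counted from the reactant at its lowest located minimum, by 2.2 kcal/mol. In electronic energy in the gas phase, the change from B3LYP-D3(BJ)/def2-SVP to PBE0-D3(BJ)/def2-TZVP//B3LYP-D3(BJ)/def2-SVP raises the barrier, counted from the reactant at its lowest located minimum, by 3.3 kcal/mol. Likewise, in electronic energy in the gas phase, the change from B3LYP-D3(BJ)/def2-SVP to ωB97X-D/def2-TZVP//B3LYP-D3(BJ)/def2-SVP raises the barrier, counted from the reactant at its lowest located minimum, by 4.6 kcal/mol.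

What remains is where the step leads. The path ends with a 12.0 kcal/mol reaction energy in electronic energy between the minima at the two ends of the path at ωB97M-V/def2-TZVP//B3LYP-D3(BJ)/def2-SVP in the gas phase. The same path has a 9.9 kcal/mol reaction energy in electronic energy between the minima at the two ends of the path at B3LYP-D3(BJ)/def2-SVP in the gas phase. The step also carries a 17.9 kcal/mol reaction energy in electronic energy between the separate, relaxed molecules of the two sides at ωB97M-V/def2-TZVP//B3LYP-D3(BJ)/def2-SVP in the gas phase. The blind forecast of 5.0 kcal/mol for the reaction energy in electronic energy between the separate, relaxed molecules of the two sides at ωB97M-V/def2-TZVP//B3LYP-D3(BJ)/def2-SVP in the gas phase lies 12.9 kcal/mol under the calculated value.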